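Notes to self, a ring closure within one chain. In `CO[C:7](CCC/[CH:4]=[CH:2]/[CH:5]=[CH2:3])=[CH2:6]>>CO[C@@:7]12CCC[C@@H:4]1[CH:2]=[CH:5][CH2:3][CH2:6]2`, C7 carries the methoxy group, a double bond to the methylene end C6, and a chain of three methylene groups. That chain runs to C4, which bears one hydrogen and a double bond to C2. C2 is joined by a single bond to C5, and C5 has a double bond to C3, the other methylene end. C2 and C5 each carry one hydrogen and no other group. So the molecule contains a four-carbon diene, C4, C2, C5 and C3, and a separate double bond between C7 and C6, with the methoxy group right on C7. The three methylene groups link C4 to C7, so the two units belong to one molecule.

Now compare the two sides. Two bonds must form: C3-C6 joins the two methylene ends, and C4-C7 joins the carbon at the end of the chain to the carbon with the methoxy group. One ring then runs through C4, C2, C5, C3, C6 and C7, and the other is C4, C7 and the three methylene groups of the chain. The product as drawn is a six-membered ring fused to a five-membered ring. Its double bond stands between C5 and C2, where the reactant has a single bond. C7 and C4 are the fusion atoms; the methoxy group stays on C7, and C4 keeps its hydrogen. C3 and C6 end up as neighbouring methylene groups in the ring. The calculated saddle point between these two structures has a cis shape. How high is that saddle point?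

No structure was relaxed in a solvent: each number there rests on single points at the gas-phase geometries and is set against the gas phase; energies are electronic, at B3LYP-D3(BJ)/def2-SVP, the barrier counted from the minimum at the reactant end of the path; 0.5 kcal/mol or less counts as about the same. The calculation gives this closure a barrier of 23.4 kcal/mol in the gas phase. In the conductor-like model acetonitrile raises the barrier by 0.7 kcal/mol and toluene raises it by 0.4 kcal/mol: the second counts as about the same as in the gas phase. In SMD acetonitrile raises the barrier by 0.5 kcal/mol and toluene lowers it by 0.1 kcal/mol: both count as about the same as in the gas phase. Which of the two continuum models is used, the conductor-like one or SMD, moves the barrier by no more than 0.5 kcal/mol for either solvent. The charges are IAO charges. The labelled atoms are the diene carbons C4, C2, C5 and C3 and the carbons C6 and C7 of the other double bond: C3-C6 forms, C4-C7 forms, C2-C4 drops to a single bond, C3-C5 drops to a single bond, C6-C7 drops to a single bond, and C5-C2 rises to a double bond. Signs aside, the labelled atoms bear about as much charge at the transition state as at the reactant end of the path. In every 100 steps computed alike whose labelled atoms bear about as much charge, signs aside, at the transition state, acetonitrile in the conductor-like model lowers the barrier in 51, raises it in 16 and leaves it about the same in 33: this step belongs to the 16 with the higher barrier; in SMD acetonitrile leaves this step's barrier about the same.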